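`C[C:4](C)=[N+:3]=[N-:5].c1cc(C[C:8]#[CH:7])co1`

Two methyl groups sit on C4, the carbon end of the diazo group in `C[C:4](C)=[N+:3]=[N-:5]`, and N5 at the other end carries the formal negative charge. The partner `[CH:7]#[C:8]Cc1ccoc1` is a terminal alkyne: C7 bears a hydrogen, and C8 bears a methylene group that links it to a furan ring. The step as drawn is `C[C:4](C)=[N+:3]=[N-:5].c1cc(C[C:8]#[CH:7])co1>>C[C:4]1(C)[N:3]=[N:5][CH:7]=[C:8]1Cc1ccoc1`. As drawn, from left to right, this step is a 1,3-dipolar cycloaddition of a diazo compound to an alkyne. Two bonds form, C4-C8 and N5-C7, and they close a ring of five atoms. In the same step C4-N3 drops to a single bond and C8-C7 drops to a double bond.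

The forecaster reasoned that the methyl groups on C4 should make the diazo compound more reactive. The forecaster judged that the same groups should impede the approach to C8 and take back part of that gain. The alkyne would be a sluggish partner with only a weak alkyl donor on it. The forecaster reasoned that the methylene group should insulate the furan ring from the triple bond. The forecaster also reasoned that trading pi bonds of both partners for two new single bonds should release energy.

How high is the climb to the saddle point? Energies are given in electronic energy at ωB97M-V/def2-TZVP//B3LYP-D3(BJ)/def2-SVP in the gas phase and a barrier is counted from the separated molecules, unless something else is named. The calculation finds a 13.7 kcal/mol barrier in electronic energy above the separated molecules at ωB97M-V/def2-TZVP//B3LYP-D3(BJ)/def2-SVP in the gas phase. The blind forecast of 19.0 kcal/mol for the barrier in electronic energy above the separated molecules at ωB97M-V/def2-TZVP//B3LYP-D3(BJ)/def2-SVP in the gas phase was 5.3 kcal/mol too high.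

Turning to the level of theory, the barrier in electronic energy above the separated molecules in the gas phase, always with the saddle point and the minima on both sides as optimised at B3LYP-D3(BJ)/def2-SVP, comes to 10.7 kcal/mol at B3LYP-D3(BJ)/def2-SVP, 13.4 kcal/mol at M06-2X/6-311+G(d,p), 10.3 kcal/mol at PBE0-D3(BJ)/def2-SVP and 13.7 kcal/mol at ωB97M-V/def2-TZVP. Going from B3LYP-D3(BJ)/def2-SVP to M06-2X/6-311+G(d,p)//B3LYP-D3(BJ)/def2-SVP, in electronic energy in the gas phase, raises the barrier, counted from the separated molecules, by 2.7 kcal/mol. In the other comparison, going from B3LYP-D3(BJ)/def2-SVP to PBE0-D3(BJ)/def2-SVP//B3LYP-D3(BJ)/def2-SVP, in electronic energy in the gas phase, moves the barrier, counted from the separated molecules, by 0.4 kcal/mol: the two values count as about the same.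

The step ends at the ring `CC1(C)N=NC=C1Cc1ccoc1`. Its formation brings a reaction energy that comes to -61.1 kcal/mol in electronic energy between the separate, relaxed molecules of the two sides at ωB97M-V/def2-TZVP//B3LYP-D3(BJ)/def2-SVP in the gas phase. The blind forecast of -48.0 kcal/mol for the reaction energy in electronic energy between the separate, relaxed molecules of the two sides at ωB97M-V/def2-TZVP//B3LYP-D3(BJ)/def2-SVP in the gas phase was 13.1 kcal/mol too high. The path itself yields a reaction energy that comes to -58.2 kcal/mol in electronic energy between the minima at the two ends of the path at ωB97M-V/def2-TZVP//B3LYP-D3(BJ)/def2-SVP in the gas phase. Beside it stands a reaction energy that comes to -53.4 kcal/mol in electronic energy between the minima at the two ends of the path at B3LYP-D3(BJ)/def2-SVP in the gas phase.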